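What happens to the bonds in `CC1(C)[C@@H](C=O)[C@H:3]2[CH:8]=[N:1][C@@H:5]1[N:7]=[N:6]2>>CC1(C)[C@@H](C=O)[CH:3]=[CH:8][N:1]=[CH:5]1.[N:6]#[N:7]`, and how high is the barrier of this step? As drawn, from left to right, this step is a retro-Diels-Alder loss of dinitrogen from the bicyclic adduct of an azine and an alkene. Two bonds must break, C3-N6 and N7-C5, and no bond forms between atoms that were unbonded in the reactant. The reactant is a bicycle with C3 and C5 as its bridgeheads, and every ring in it has six members. Three bridges of two atoms each join these bridgeheads: N1-C8 and N6-N7, both drawn as double bonds, and a saturated pair of carbons. C3 is bonded to N6, to C8 and to the saturated carbon that bears the aldehyde group. C5 is bonded to N7, to N1 and to the saturated carbon that bears two methyl groups. N6-N7 rises to a triple bond and leaves as dinitrogen. In the six-membered ring that remains, C3-C8 rises to a double bond, C5-N1 rises to a double bond, and N1-C8 drops to a single bond. C3 and C5 now each bear one hydrogen and two ring neighbours. Barriers from the reactant at its lowest located minimum, in electronic energy, in the gas phase, on geometries optimised at B3LYP-D3(BJ)/def2-SVP. From M06-2X/def2-TZVP to ωB97M-V/def2-TZVP this step's barrier goes from 10.6 kcal/mol to 12.1 kcal/mol: by +1.5 kcal/mol. For that change the class's median is +1.3 kcal/mol over 376 steps computed alike; eight of ten lie between +1.2 kcal/mol and +1.5 kcal/mol; this step lies at the upper edge of that span. A next step of this class computed alike: its barrier at M06-2X/def2-TZVP plus the class's median, give or take 0.2 kcal/mol, is what to expect at ωB97M-V/def2-TZVP: it held in eight of ten or more of these steps. Left as it stands, this step's 10.6 kcal/mol at M06-2X/def2-TZVP lies 1.5 kcal/mol from its barrier at ωB97M-V/def2-TZVP; adding the median gives 11.9 kcal/mol and leaves 0.2 kcal/mol: within the allowance. This step is itself among the 376 steps counted.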